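The groups on and next to the reacting atoms can be read from the drawing of the reaction: `F[C:8]F.O=[N+]([O-])c1ccc([C:4]#[C:9]C(F)(F)F)cc1>>O=[N+]([O-])c1ccc([C:4]2=[C:9](C(F)(F)F)[C:8]2(F)F)cc1`

As drawn, from left to right, this step is an addition of a singlet carbene to an alkyne (a cyclopropene forms).

What is the carbene partner? In `F[C:8]F` a single carbon, C8, bears two fluorine atoms and nothing else. The molecule is difluorocarbene, and it brings one reacting atom to the step.

What is the alkyne partner? In `O=[N+]([O-])c1ccc([C:4]#[C:9]C(F)(F)F)cc1` the triple bond runs between C4 and C9, and neither atom bears hydrogen. C4 carries a benzene ring directly. That ring has six carbon atoms, and a nitro group stands on it at the position opposite the alkyne. The nitro group is drawn with a positive nitrogen and a negative oxygen, and the molecule as a whole is neutral. C9 carries a trifluoromethyl group, with its three fluorine atoms on the carbon next to C9. The two ends of the alkyne therefore bear different groups: an aryl ring on one, a fluorinated carbon on the other.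

Which bonds change? Two bonds form, C8-C4 and C8-C9, and each joins the carbene carbon to one end of the alkyne. The remaining change lies between the alkyne carbons: C4-C9 is triple in the alkyne and double in the product. No bond breaks.

What is new in the product? Drawn as `O=[N+]([O-])c1ccc([C:4]2=[C:9](C(F)(F)F)[C:8]2(F)F)cc1`, it holds a three-membered ring, a cyclopropene. C8 now bears two ring bonds and its two fluorine atoms, while C4 bears the aryl ring and C9 the trifluoromethyl group.

On geometries from B3LYP-D3(BJ)/def2-SVP throughout: electronic energies in the gas phase, with barriers from the complex of the two partners. The two molecules first bind to a complex that lies 4.0 kcal/mol below them at B3LYP-D3(BJ)/def2-SVP; from the separated molecules the saddle point stands at 0.0 kcal/mol: the barriers here count from the complex, where the climb starts. Keep basis-set superposition in mind: with a double-zeta basis, partners that sit close use each other's basis functions, so the complex and the saddle point both come out a few kcal/mol too low relative to the separated molecules.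

From B3LYP-D3(BJ)/def2-SVP to ωB97M-V/def2-TZVP this step's barrier goes from 4.0 kcal/mol to 7.8 kcal/mol: by +3.8 kcal/mol. Its class, 111 steps computed alike, has a median of +3.5 kcal/mol for that change, with eight of ten from +2.4 kcal/mol to +5.5 kcal/mol: this step lies inside that span. What to allow for on a next step of this class computed alike: 2.0 kcal/mol around the barrier at B3LYP-D3(BJ)/def2-SVP with the class's median added, as in eight of ten or more of these steps. For this step the sum is 7.5 kcal/mol and the barrier at ωB97M-V/def2-TZVP 7.8 kcal/mol: 0.3 kcal/mol apart, within the allowance; taken as it is, the barrier at B3LYP-D3(BJ)/def2-SVP misses that at ωB97M-V/def2-TZVP by 3.8 kcal/mol; this step is itself among the 111 steps counted.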